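`O=[C:2]=[CH:1]F.CC(C)(C)OC[CH:6]=[O:5]>>CC(C)(C)OC[C@H:6]1[C@H:1](F)[C:2](=O)[O:5]1`

`O=[C:2]=[CH:1]C(F)(F)F.CC(C)(C)OC[CH:6]=[O:5]>>CC(C)(C)OC[C@@H:6]1[C@@H:1](C(F)(F)F)[C:2](=O)[O:5]1`

Read from left to right, both reactions drawn here are of one class: each is a [2+2] cycloaddition of a ketene with a carbonyl compound to a beta-lactone.

One thing differs between the two drawings: the fluoro member carries a fluorine atom on C1 of the ketene, and the trifluoromethyl member carries a trifluoromethyl group on that carbon. In each ketene, C1 also bears one hydrogen and is double-bonded to C2, and C2 is double-bonded to an oxygen of its own. The partner in both members is the same aldehyde. Its carbonyl carbon C6 bears one hydrogen and is double-bonded to O5, and its other neighbour is a methylene carbon that holds a tert-butyl ether oxygen.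

In both members, two bonds form: C1-C6 and C2-O5. C1-C2 drops to a single bond, and C6-O5 drops to a single bond. The changed group stands directly on C1, an end of the new bond C1-C6, and it is one atom away from C2.

Each product is a lactone with a four-membered ring of three carbons and one oxygen. Going round that ring, C1 is joined to C2, C2 to O5, O5 to C6, and C6 to C1. C2 keeps its outer oxygen as a carbonyl group. C6 keeps its hydrogen and the tert-butoxymethyl arm. C1 keeps its hydrogen and the fluorine in the fluoro member, or the trifluoromethyl group in the trifluoromethyl member.

A gap is called only where it is larger than 1.0 kcal/mol; each structure is the one optimised at B3LYP-D3(BJ)/def2-SVP, whatever the level of its energy; the barriers are told in electronic energy, in the gas phase; either member's barrier starts from the separated molecules.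

For the fluoro member the barrier at M06-2X/def2-TZVP is 12.6 kcal/mol, for the trifluoromethyl member it is 24.5 kcal/mol; the fluoro member's is the lower by 11.9 kcal/mol.

At ωB97M-V/def2-TZVP the barrier is 11.5 kcal/mol for the fluoro member and 23.1 kcal/mol for the trifluoromethyl member; the fluoro member's is the lower by 11.6 kcal/mol.

The barriers move by -1.1 kcal/mol for the fluoro member and by -1.4 kcal/mol for the trifluoromethyl member between M06-2X/def2-TZVP and ωB97M-V/def2-TZVP; the gap, the trifluoromethyl member's barrier less the fluoro member's, goes from +11.9 kcal/mol to +11.6 kcal/mol: a move of 0.3 kcal/mol.

Across 461 counted pairs of 357 reactions in this class, the median size of a barrier's move is 1.0 kcal/mol, that of a gap's move 0.2 kcal/mol; 0.6 kcal/mol or less holds for eight of ten gaps; 335 of the pairs have a gap that is called at M06-2X/def2-TZVP: at ωB97M-V/def2-TZVP the order is kept in 322 of these, turned round in none and too close to call in 13; the count holds this pair too.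

When a further pair of the class is taken up, carry the gap over from M06-2X/def2-TZVP to ωB97M-V/def2-TZVP unchanged and allow 0.6 kcal/mol, which covers eight cases of ten; against a gap's 0.2 kcal/mol, a barrier's own median move is 1.0 kcal/mol: twice as much or more; these numbers leave aside how near either level comes to the truth.

Here the gap moves by 0.3 kcal/mol and so lies within the 0.6 kcal/mol that eight of ten keep; the fluoro member has the lower barrier at M06-2X/def2-TZVP and at ωB97M-V/def2-TZVP alike: the order holds.

How often such an estimate holds was counted on some computed cases of the class; for further cases it may hold less often.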